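`C/N=[C:1]1/[O:4][C:6](C)=[CH:3]1`

Two bonds have to go: C1-C3 breaks and C6-O4 breaks. That much can be read from the reaction as drawn, `C/N=[C:1]1/[O:4][C:6](C)=[CH:3]1>>CN=[C:1]=[O:4].C[C:6]#[CH:3]`. The starting molecule `C/N=[C:1]1\[CH:3]=[C:6](C)[O:4]1` is a ring of four atoms, made up of C1, O4, C6 and C3, with a methylimino group on C1 and a methyl group on C6. Cutting two opposite sides of that ring leaves two pieces, `CN=[C:1]=[O:4]` and `[CH:3]#[C:6]C`. In the first piece C1-O4 rises to a double bond. In the second, the link between C6 and C3 is drawn double at the start and triple at the end. At the saddle point the reacting atoms form a ring of four atoms.

So far this is bookkeeping, and bookkeeping says nothing about cost. What must be known before any energy can be quoted? From where is it counted, in which kind of energy, and at which level was the geometry found? The convention comes first: barriers are counted from the minimum at the reactant end of the path; unless something else is named they are given in electronic energy, in the gas phase, at B3LYP-D3(BJ)/def2-SVP.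

How high, then, is the climb out of the four-membered ring at the geometry's own level? The saddle point stands at a barrier of 48.8 kcal/mol in electronic energy above the minimum at the reactant end of the path at B3LYP-D3(BJ)/def2-SVP in the gas phase. And what do the two fragments return at the other end? The same treatment yields a reaction energy in electronic energy between the minima at the two ends of the path at B3LYP-D3(BJ)/def2-SVP in the gas phase that comes to -2.5 kcal/mol.

A sceptic now asks how this figure depends on the method chosen. Take away the dispersion term and keep everything else: what is left? A single point on the same structures has a barrier of 49.8 kcal/mol in electronic energy above the minimum at the reactant end of the path at B3LYP/def2-SVP//B3LYP-D3(BJ)/def2-SVP in the gas phase. Stated as a shift, at B3LYP-D3(BJ)/def2-SVP, in electronic energy, the D3(BJ) dispersion term lowers the barrier, counted from the minimum at the reactant end of the path, by 1.1 kcal/mol. For the two ends of the path that single point finds a reaction energy in electronic energy between the minima at the two ends of the path at B3LYP/def2-SVP//B3LYP-D3(BJ)/def2-SVP in the gas phase that comes to -2.6 kcal/mol.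

What does the remaining level say of the same saddle point and minima? There the result is a barrier of 54.9 kcal/mol in electronic energy above the minimum at the reactant end of the path at M06-2X/def2-TZVP//B3LYP-D3(BJ)/def2-SVP in the gas phase. The two ends of the path are separated by a reaction energy in electronic energy between the minima at the two ends of the path at M06-2X/def2-TZVP//B3LYP-D3(BJ)/def2-SVP in the gas phase that comes to -1.9 kcal/mol. As for the barrier, set against B3LYP-D3(BJ)/def2-SVP, M06-2X/def2-TZVP//B3LYP-D3(BJ)/def2-SVP raises the barrier, counted from the minimum at the reactant end of the path, by 6.2 kcal/mol, both in electronic energy in the gas phase.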